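Notes to self: one reaction, one forecast. The forecaster had the drawn structures, the list of bonds that change, the level and the medium, and it had no number from the calculation. Partner A is `[H]/N=C\[C:7]([OH:5])=[CH:3]/C`, which bears H5, C3, O5 and C7, and partner B is `[CH2:9]=[NH:6]`, which bears N6 and C9.

Reading the drawing: C3 on partner A and C9 on partner B are the two carbons that get joined, so C3-C9 forms. H5 starts on O5 and ends on N6, so O5-H5 breaks and N6-H5 forms. C7-O5 rises to a double bond, while C3-C7 and C9-N6 each drop to a single bond. C3, C7, O5, H5, N6 and C9 make up a ring of six atoms at the transition state. Partner A also carries a methyl group on C3 and an imine group on C7.

The forecaster pictured an ene-type addition, with C3 attacking C9 and H5 migrating from O5 to N6. The forecaster reasoned that the imine group on C7 would make the oxygen fairly acidic and the resulting carbonyl well stabilized. It reasoned that the methyl group would make C3 more nucleophilic. The forecaster judged partner B to be small but unactivated. It expected the carbon-carbon bond formation to be the harder part of the step. The forecaster inferred its barrier estimate from that balance. For the geometry, C3-C9 was expected to be well along but still long. The hydrogen should sit between O5 and N6, displaced toward N6 and short of its product distance. Both partial bonds were thought to be roughly midway between reactant and product, so the forecaster concluded that the transition state would be central.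

Now the calculation. The level is ωB97M-V/def2-TZVP//B3LYP-D3(BJ)/def2-SVP in the gas phase and the energies are given in electronic energy, unless something else is named; a barrier is counted from the separated molecules. For partner A the frontier orbitals are the HOMO of partner A at -6.4 eV at B3LYP-D3(BJ)/def2-SVP and the LUMO of partner A at -1.1 eV at B3LYP-D3(BJ)/def2-SVP; for partner B they are the HOMO of partner B at -7.3 eV at B3LYP-D3(BJ)/def2-SVP and the LUMO of partner B at -0.4 eV at B3LYP-D3(BJ)/def2-SVP. Across the two partners, the gap from the HOMO of partner A to the LUMO of partner B at B3LYP-D3(BJ)/def2-SVP, 5.9 eV, and the gap from the HOMO of partner B to the LUMO of partner A at B3LYP-D3(BJ)/def2-SVP, 6.1 eV, are about the same.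

Next, the energy bill for reaching the saddle point, which has a price and a return: the 42.2 kcal/mol of electronic energy to distort partner A, the 3.7 kcal/mol of electronic energy to distort partner B and the electronic interaction energy of -38.7 kcal/mol between them add up to the barrier of 7.2 kcal/mol in electronic energy above the separated molecules at B3LYP-D3(BJ)/def2-SVP in the gas phase. The barrier to keep in mind for this step is a barrier of 15.5 kcal/mol in electronic energy above the separated molecules at ωB97M-V/def2-TZVP//B3LYP-D3(BJ)/def2-SVP in the gas phase. The blind forecast of 21.0 kcal/mol for the barrier in electronic energy above the separated molecules at ωB97M-V/def2-TZVP//B3LYP-D3(BJ)/def2-SVP in the gas phase lies 5.5 kcal/mol over the calculated value.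

On to the geometry, starting with the new carbon-carbon bond: the optimised structures give C3-C9 at 1.55 Å at the product end of the path and C3-C9 at 2.41 Å at the transition state. The forecast of 2.10 Å for C3-C9 is 0.31 Å shorter than the calculated value.

Then the hydrogen in transit. On the oxygen side the path has O5-H5 at 0.99 Å at the reactant end of the path and O5-H5 at 1.27 Å at the transition state. On the nitrogen side it has N6-H5 at 1.02 Å at the product end of the path and N6-H5 at 1.21 Å at the transition state. The forecast of 1.30 Å for N6-H5 is 0.09 Å longer than the calculated value and counts as a hit.

One convention for everything that remains: charges are IAO charges and bond orders are Wiberg bond orders in the IAO basis, at B3LYP-D3(BJ)/def2-SVP. The heavy-atom part of the ring carries C3-C7 with a bond order of 1.47 at the transition state, C7-O5 with a bond order of 1.30 and C9-N6 with a bond order of 1.58. Between the partners, partner A has taken up 0.06 e of charge at the transition state and partner B has given up 0.06 e of charge at the transition state. Now the three bonds that form or break: C3-C9 stands at 28% of its change in bond order at the transition state; N6-H5 stands at 48% of its change in bond order; O5-H5 stands at 50% of its change in bond order. On average the three forming and breaking bonds stand at 42% of their change in bond order. The blind forecast that the transition state would be central holds: the saddle point is central.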